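Which bonds have to be made and broken between the labelled atoms of `Clc1cccc(-c2ccc([C:5]3=[CH:2][C:1](=[O:6])[C:7](=[O:8])[O:4]3)cc2)c1>>Clc1cccc(-c2ccc([C:5]([CH:2]=[C:1]=[O:6])=[O:4])cc2)c1.[C-:7]#[O+:8]`?

As drawn, from left to right, this step is a loss of carbon monoxide from a furan-2,3-dione to an alpha-oxoketene.

Two bonds break, O4-C7 and C7-C1, and both end at C7. No pair of atoms that starts apart becomes bonded in this step. Every other change lies in a bond already present between its two atoms.

What does the reactant hold at these atoms? Its core is a five-membered ring of C5, C2, C1, C7 and O4. O4 is the one oxygen in the ring, joined to C5 and to C7. C1 carries O6 as a carbonyl oxygen and C7 carries O8 in the same way, and these two carbonyl carbons are neighbours in the ring. C5 and C2 share the one carbon-carbon double bond of the ring.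

What sits on the ring? C2 bears one hydrogen. C5 bears a benzene ring, and that ring carries a second benzene ring para to C5. The chlorine stands on the second ring, meta to the link between the two. None of the bonds of this biaryl group is among those that change.

What is new on the product side? C7 leaves with O8 as carbon monoxide, and C7-O8 rises to a triple bond. The five-membered ring is open. O4 is now a carbonyl oxygen on C5, which keeps its aryl group. C2-C5 drops to a single bond, and C1 now bears two double bonds, one to O6 and one to C2, the ketene unit of the product.

Gas phase, electronic energies, barriers from the reactant at its lowest located minimum; the geometries come from B3LYP-D3(BJ)/def2-SVP. This step's barrier is 28.6 kcal/mol at B3LYP-D3(BJ)/def2-SVP and 25.5 kcal/mol at B3LYP-D3(BJ)/def2-TZVP: it moves by -3.1 kcal/mol. In its class, 219 steps computed alike, the same change comes to -3.4 kcal/mol in the median and to between -4.3 kcal/mol and -2.9 kcal/mol in eight of ten: this step lies inside that span. The barrier at B3LYP-D3(BJ)/def2-SVP with the class's median added came within 0.9 kcal/mol of the barrier at B3LYP-D3(BJ)/def2-TZVP in eight of ten or more of these steps: allow for as much on a next step of the class. Held against this step: the sum, 25.2 kcal/mol, lies 0.3 kcal/mol from the barrier at B3LYP-D3(BJ)/def2-TZVP, 25.5 kcal/mol: inside the allowance.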